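The question: how high is the barrier of `C[N:5]=[N+:1]=[N-:8].COC[C:6]1=[CH:2]CCC1>>COC[C@:6]12CCC[C@H:2]1[N:8]=[N:1][N:5]2C`, and which number does the word barrier stand for?

In the azide the methyl group sits on N5, N1 stands in the middle and N8 is the free end. In the alkene, C6 carries the methoxymethyl group, and C2 next to it carries one hydrogen. Both alkene carbons belong to a five-membered carbon ring. The bonds N5-C6 and N8-C2 must form, while N5-N1 and C6-C2 each drop to a single bond. A second five-membered ring closes through N5, N1, N8, C2 and C6.

As drawn, from left to right, this step is a 1,3-dipolar cycloaddition of an azide to an alkene.

The forecaster reasoned that neither frontier orbital pairing would be strongly favoured. It expected a barrier of the usual magnitude for an unactivated alkene. The forecaster expected the new quaternary centre at C6 to add to that barrier. The forecaster also expected a clear release of energy from turning two pi bonds into two sigma bonds. It reasoned that the fused ring and the quaternary carbon would give back a part of that gain.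

Unless something else is named, barriers are counted from the separated molecules and given in electronic energy, in the gas phase, at ωB97M-V/def2-TZVP//B3LYP-D3(BJ)/def2-SVP.

The calculation finds a 17.8 kcal/mol barrier in electronic energy above the separated molecules at ωB97M-V/def2-TZVP//B3LYP-D3(BJ)/def2-SVP in the gas phase. The blind forecast of 23.0 kcal/mol for the barrier in electronic energy above the separated molecules at ωB97M-V/def2-TZVP//B3LYP-D3(BJ)/def2-SVP in the gas phase proved 5.2 kcal/mol too high.

The first correction brings an 18.9 kcal/mol barrier in electronic energy with zero-point energy above the separated molecules at ωB97M-V/def2-TZVP//B3LYP-D3(BJ)/def2-SVP in the gas phase. The enthalpy of activation is the enthalpy difference between the saddle point and the separated molecules, which counts the zero-point energy, the thermal energy of motion and the pressure-volume term. For this step the saddle point stands at an 18.2 kcal/mol barrier in enthalpy above the separated molecules at ωB97M-V/def2-TZVP//B3LYP-D3(BJ)/def2-SVP in the gas phase. Free energy is the next kind, with a 32.1 kcal/mol barrier in free energy (harmonic, 1 atm) above the separated molecules at ωB97M-V/def2-TZVP//B3LYP-D3(BJ)/def2-SVP in the gas phase. The low-mode treatment then yields a 32.3 kcal/mol barrier in free energy (low modes after Grimme, 1 atm) above the separated molecules at ωB97M-V/def2-TZVP//B3LYP-D3(BJ)/def2-SVP in the gas phase. A change of standard state leads to a 30.2 kcal/mol barrier in free energy (harmonic, 1 M) above the separated molecules at ωB97M-V/def2-TZVP//B3LYP-D3(BJ)/def2-SVP in the gas phase. With the low-mode treatment, that standard state goes with a 30.5 kcal/mol barrier in free energy (low modes after Grimme, 1 M) above the separated molecules at ωB97M-V/def2-TZVP//B3LYP-D3(BJ)/def2-SVP in the gas phase.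

What remains is where the step leads. The path has a -24.8 kcal/mol reaction energy in electronic energy between the minima at the two ends of the path at B3LYP-D3(BJ)/def2-SVP in the gas phase. The path also has a -28.8 kcal/mol reaction energy in electronic energy between the minima at the two ends of the path at ωB97M-V/def2-TZVP//B3LYP-D3(BJ)/def2-SVP in the gas phase. The two sides show a -35.2 kcal/mol reaction energy in electronic energy between the separate, relaxed molecules of the two sides at ωB97M-V/def2-TZVP//B3LYP-D3(BJ)/def2-SVP in the gas phase. The blind forecast of -27.0 kcal/mol for the reaction energy in electronic energy between the separate, relaxed molecules of the two sides at ωB97M-V/def2-TZVP//B3LYP-D3(BJ)/def2-SVP in the gas phase proved 8.2 kcal/mol too high.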